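Both members are open chains of the same build, and both close to a four-membered ring. The hydroxy member is `N/[CH:5]=[C:6](\O)[CH:7]=[O:2]`, the hydrogen member `N/[CH:5]=[CH:6]/[CH:7]=[O:2]`. An amino group sits on C5 in each, and the aldehyde end is made of C7 and O2. The drawn change is `N/[CH:5]=[C:6](\O)[CH:7]=[O:2]>>N[CH:5]1[O:2][CH:7]=[C:6]1O` for the hydroxy member and `N/[CH:5]=[CH:6]/[CH:7]=[O:2]>>N[CH:5]1[O:2][CH:7]=[CH:6]1` for the other one.

Which bonds must change? The new bond is C5-O2, and it closes the ring. The double bond drawn between C5 and C6 becomes single, the single bond between C6 and C7 becomes double, and the aldehyde double bond becomes single.

Where does the one change sit? It sits on C6, which bears hydrogen in one member and a hydroxy group in the other. C6 takes no part in the new bond, yet it is joined to C5 on one side and to C7 on the other.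

What would one expect from that? The forecaster reasoned that a hydroxy group on the middle carbon would push its lone pair toward C5, against the direction in which the amino group donates. It thought that this would leave the hydroxy reactant a somewhat uneasy conjugated chain. The forecaster argued that at the bent transition state the lone pair could donate toward C7 and O2, and that the hydroxy proton could lean toward O2. Both effects were expected to help the upper part of the path more than the start. The hydroxy member was therefore expected to have the easier climb, by a small but real margin.

How high are the two climbs? On the convention, barriers are counted from the minimum at the reactant end of the path; unless something else is named they are given in electronic energy, in the gas phase, at ωB97M-V/def2-TZVP//B3LYP-D3(BJ)/def2-SVP. On which member lies below the other, the blind forecast that the hydroxy member would have the lower barrier does not hold: the barrier in electronic energy above the minimum at the reactant end of the path at ωB97M-V/def2-TZVP//B3LYP-D3(BJ)/def2-SVP in the gas phase for the hydroxy member, 40.8 kcal/mol, is higher than that for the hydrogen member, 35.7 kcal/mol. From one member to the other, the barrier in electronic energy above the minimum at the reactant end of the path at ωB97M-V/def2-TZVP//B3LYP-D3(BJ)/def2-SVP in the gas phase of the hydroxy member lies 5.1 kcal/mol above that of the hydrogen member. On the size of the gap, the blind forecast of 2.0 kcal/mol for the gap by which the hydroxy member would lie below the other, both barriers taken in electronic energy above the minimum at the reactant end of the path at ωB97M-V/def2-TZVP//B3LYP-D3(BJ)/def2-SVP in the gas phase, came out 7.1 kcal/mol too large.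

What does each transition state look like? For the new bond, C5-O2 at the transition state of the hydrogen member, 1.94 Å, and that bond at the transition state of the hydroxy member, 1.95 Å, are about the same. As for the place on the path, the transition state is central in both members.

Where does the step end? The calculation finds that the reaction energy in electronic energy between the minima at the two ends of the path at ωB97M-V/def2-TZVP//B3LYP-D3(BJ)/def2-SVP in the gas phase for the hydrogen member, 28.1 kcal/mol, is lower than that for the hydroxy member, 29.3 kcal/mol.

How do the climbs come out on the geometry's own footing? The calculation gives a barrier for the hydroxy member of 43.4 kcal/mol in electronic energy above the minimum at the reactant end of the path at B3LYP-D3(BJ)/def2-SVP in the gas phase. For the other it gives a barrier for the hydrogen member of 38.9 kcal/mol in electronic energy above the minimum at the reactant end of the path at B3LYP-D3(BJ)/def2-SVP in the gas phase.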